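The forecaster saw the structures, the bonds that change, the level and the medium. It saw no number of the calculation. I begin from the same place, with the drawing: `C[C:3](C)=[S+:1][O-:6].O=[N+]([O-])c1ccc([C:8]#[CH:2])cc1>>C[C:3]1(C)[S:1][O:6][C:8](c2ccc([N+](=O)[O-])cc2)=[CH:2]1`. As drawn, from left to right, this step is a 1,3-dipolar cycloaddition of a sulfine (a thiocarbonyl oxide) to an alkyne. Partner A is `C[C:3](C)=[S+:1][O-:6]`, which bears S1, C3 and O6, and partner B is `[CH:2]#[C:8]c1ccc([N+](=O)[O-])cc1`, which bears C2 and C8.

I read the atoms one at a time. S1 is bonded to both C3 and O6. C3 carries two methyl groups. C2 is the terminal alkyne carbon and bears a hydrogen. C8 bears the aryl ring, and that ring has a nitro group para to the alkyne. Two bonds form: C3-C2 and O6-C8. C3-S1 drops to a single bond. The triple bond C2-C8 becomes a double bond. The product is a ring of five atoms: C3, S1, O6, C8 and C2. I fix that and move on.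

Now I retell what the forecaster made of this. The forecaster reasoned that C3 would be the nucleophilic end of the sulfine. It reasoned that the para-nitrophenyl group would lower the empty orbital of the alkyne. It expected that orbital to gather on C2, away from C8. The two ends should therefore match, with C3 reaching toward C2. The forecaster expected O6 to be the less nucleophilic end and to lag in forming its bond to C8. It expected the two methyl groups on C3 to stretch the carbon-carbon separation. For the barrier, the forecaster reasoned that the linear alkyne carbons would have to bend. It judged the sulfine only a moderately reactive dipole. The forecaster thought the electron-poor aryl alkyne would help. It thought that trading pi bonds for sigma bonds would make the step strongly exothermic. The forecaster argued that such a step should stay away from a late transition state. It concluded that the transition state would be central.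

I turn to the calculation. Its saddle point has a single imaginary frequency of 412i cm-1. I go to the carbon-carbon contact. There the optimised structure has C3-C2 at 2.05 Å at the transition state. The forecast of 2.22 Å for C3-C2 came out 0.17 Å too long. Over on the oxygen end, the calculation has O6-C8 at 2.49 Å. The forecast of 2.45 Å for O6-C8 came out 0.04 Å too short, which counts as a hit. The finished ring has C3-C2 at 1.51 Å at the product end of the path and O6-C8 at 1.36 Å.

I want a second measure of position. Charges are IAO charges and bond orders are Wiberg bond orders in the IAO basis, at B3LYP-D3(BJ)/def2-SVP. The saddle point carries a bond order of 0.43 for C3-C2 at the transition state and a bond order of 0.18 for O6-C8. For the bonds already present in the partners I note a bond order of 1.23 for C3-S1, a bond order of 2.41 for C2-C8 and a bond order of 1.20 for S1-O6. I convert the forming bonds to progress. C3-C2 has covered 43% of the way to its product bond order. O6-C8 has covered 17% of the way to its product bond order. On average the two forming bonds stand at 30% of their change in bond order. I also look at the motion across the saddle point. C3-C2 makes up 85% of the stretching of the two forming bonds in the imaginary mode, and O6-C8 makes up 15% of the stretching of the two forming bonds in the imaginary mode. Position on the path is the next item. The blind forecast that the transition state would be central does not hold: the transition state is early. Along the path the bonds change in one stage.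

Energy comes now, at the end of my list. The level is ωB97M-V/def2-TZVP//B3LYP-D3(BJ)/def2-SVP in the gas phase and the energies are given in electronic energy, unless something else is named; a barrier is counted from the separated molecules. Between the two sides, the step has a reaction energy of -49.0 kcal/mol in electronic energy between the separate, relaxed molecules of the two sides at ωB97M-V/def2-TZVP//B3LYP-D3(BJ)/def2-SVP in the gas phase. That leaves the height of the climb. Keeping the structures of the saddle point and of the minima on both sides as B3LYP-D3(BJ)/def2-SVP gave them, the barrier in electronic energy above the separated molecules in the gas phase is 11.9 kcal/mol at B3LYP-D3(BJ)/def2-SVP, 19.3 kcal/mol at B3LYP/6-31G(d), 11.2 kcal/mol at B3LYP-D3(BJ)/6-31G(d), 17.9 kcal/mol at ωB97X-D/def2-SVP and 22.8 kcal/mol at ωB97M-V/def2-TZVP. The blind forecast of 18.0 kcal/mol for the barrier in electronic energy above the separated molecules at ωB97M-V/def2-TZVP//B3LYP-D3(BJ)/def2-SVP in the gas phase came out 4.8 kcal/mol too low.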